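In `Brc1ccc([C:4]#[N+:8][CH2-:9])cc1.CCN(C)[C:3]#[N:1]>>CCN(C)[C:3]1=[N:1][CH2:9][N:8]=[C:4]1c1ccc(Br)cc1`, two bonds have to be made, C4-C3 and C9-N1, and no bond has to be broken outright. As drawn, from left to right, this step is a 1,3-dipolar cycloaddition of a nitrile ylide to a cyano group. The ylide is a chain of three atoms: C4, N8 and C9. C4 carries a para-bromophenyl ring and is joined to N8 by a triple bond. N8 carries the formal plus charge and is joined by a single bond to C9, a methylene carbon with two hydrogens and the formal minus charge. In the other molecule, C3 is bound to an amine nitrogen with one ethyl and one methyl group on it, and C3-N1 is a triple bond. N1 is the terminal atom of that molecule and bears no further group. C4-C3 links the two carbons that hold the substituents, and C9-N1 links the methylene end of the ylide to the cyano nitrogen. What is new in the product is a five-membered ring made of C3, N1, C9, N8 and C4, and the molecule now has no formal charges. In that ring, C3-N1 is a double bond, and a double bond also joins C4 and N8. C3 now bears the amine nitrogen, N1 and C4. C4 bears the aryl ring, C3 and N8. C9 is a ring methylene between N1 and N8. Harmonic frequencies, geometries and energies all come from B3LYP-D3(BJ)/def2-SVP; ideal gases, 1 atm each, 298.15 K; both barriers are heights above the separated molecules; throughout this class two molecules meet at the saddle point. To reach a free energy of activation the electronic barrier is corrected for zero-point energy, for thermal enthalpy and, through minus the temperature times its change, for entropy. A correction of +14.6 kcal/mol leads from this step's barrier of 5.6 kcal/mol in electronic energy to 20.2 kcal/mol in free energy. By itself the entropy term is +13.9 kcal/mol: two molecules that moved freely are one unit at the saddle point, and that motion is now vibration. 34 of this class's steps give a median correction of +13.3 kcal/mol; their middle four fifths span +12.7 kcal/mol to +14.2 kcal/mol; the step told here lies over that range. With only the electronic barrier of a further step in hand: add 13.3 kcal/mol, keep 0.9 kcal/mol as margin; at least four of five counted steps lay inside. 5.6 kcal/mol plus 13.3 kcal/mol makes 18.9 kcal/mol; computed: 20.2 kcal/mol; the gap, 1.3 kcal/mol, lies outside the margin.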